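The forecaster thought first of a ring closure along a conjugated chain of four atoms. That chain can be read off the open form `C/[CH:8]=[N:5]/[C:9](C)=[C:7](O)O`: C7, which carries both hydroxyl groups, is doubly bonded to C9, C9 is singly bonded to N5, and N5 is doubly bonded to C8. In the product `C[C:9]1=[N:5][CH:8](C)[C:7]1(O)O` the two ends are joined, so a ring of four atoms has closed. C7-C8 forms. C7-C9 drops to a single bond, C9-N5 rises to a double bond, and C8-N5 drops to a single bond. The hydroxyl groups and the methyl groups stay where they were.

What would have to be known to put a height on this? The forecaster reasoned that closing an open chain into so small a ring should be costly. It reasoned that the chain ends would have to twist out of conjugation while the ring builds up. The forecaster thought that the nitrogen lone pair would give no real help. It expected the hydroxyl groups on C7 and the imine carbon C8 to polarise the chain, and it expected this to take something off the barrier. For the new bond, the forecaster pictured a length at the saddle point midway between a nonbonded contact and a ring single bond. On position, the forecaster judged that the closure would cost energy, which it thought should push the saddle point toward the product. The forecaster concluded from the midway bond length that the transition state should be called central.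

Now to the calculation, geometry before energy. How far apart are the chain ends at the top? The calculation gives a C7-C8 distance of 2.17 Å at the transition state, against a C7-C8 distance of 1.58 Å at the product end of the path. How much bond is that? A convention is needed: the bond orders are of Wiberg's kind, in the IAO basis and the charges are IAO charges, at B3LYP-D3(BJ)/def2-SVP. The calculation then finds C7-C8 with a bond order of 0.47 at the transition state, and around the ring C7-C9 with a bond order of 1.19, C9-N5 with a bond order of 1.56 and C8-N5 with a bond order of 1.31. As for the course of the path, the path runs in one stage. Is charge shifted between the ends? The calculation puts 0.37 e on C7 at the reactant end of the path and 0.02 e on C8. At the top it puts 0.30 e on C7 at the transition state and -0.02 e on C8.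

The energies need their own convention: what follows is electronic energy at M06-2X/def2-TZVP on geometries from B3LYP-D3(BJ)/def2-SVP in the gas phase wherever nothing else is named, with each barrier counted from the minimum at the reactant end of the path. The calculation gives a barrier of 41.2 kcal/mol in electronic energy above the minimum at the reactant end of the path at M06-2X/def2-TZVP//B3LYP-D3(BJ)/def2-SVP in the gas phase. Does the choice of functional matter for this height? The same saddle point gives a barrier in electronic energy above the minimum at the reactant end of the path in the gas phase of 40.1 kcal/mol at B3LYP-D3(BJ)/def2-SVP, 38.8 kcal/mol at ωB97M-V/def2-TZVP and 41.2 kcal/mol at M06-2X/def2-TZVP. For the balance between open chain and ring the calculation gives a reaction energy of 2.4 kcal/mol in electronic energy between the minima at the two ends of the path at M06-2X/def2-TZVP//B3LYP-D3(BJ)/def2-SVP in the gas phase.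

The verdicts remain, item by item. On the length of the new bond: the blind forecast of 2.15 Å for C7-C8 at the transition state came out 0.02 Å too short, which counts as a hit. On the position of the saddle point: the blind forecast that the transition state would be central holds: the saddle point is central. On the height: the blind forecast of 38.0 kcal/mol for the barrier in electronic energy above the minimum at the reactant end of the path at M06-2X/def2-TZVP//B3LYP-D3(BJ)/def2-SVP in the gas phase came out 3.2 kcal/mol too low.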